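`Cc1cc[c:8](-[c:3]2[n:9][o:5][c:1](=O)[o:7]2)o1`

A: The methylfuran ring is joined through C8 to C3. C3 is also bonded to N9 and O7, and N9 is bonded to O5. O5 and O7 both sit on C1, which carries a carbonyl oxygen. The ring that holds these atoms is five-membered.

B: What is the step as drawn?

A: `Cc1cc[c:8](-[c:3]2[n:9][o:5][c:1](=O)[o:7]2)o1>>Cc1cc[c:8]([N:9]=[C:3]=[O:7])o1.O=[C:1]=[O:5]`.

A: As drawn, from left to right, this step is a loss of carbon dioxide from a dioxazolone to an isocyanate (the Lossen type).

B: Which bonds change?

A: C8-N9 forms, while C8-C3, N9-O5 and C1-O7 break. O5 and C1 leave as carbon dioxide; N9, C3 and O7 stay with the furan ring.

B: What would one expect from the structures alone?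

A: The forecaster reasoned that N9-O5 and C1-O7 would lengthen first. It expected the furyl group to slide from C3 to N9 only once the ring was essentially open. C8-C3 would then break after C1-O7. The forecaster concluded that the path would run in two stages through one saddle. The transition state should sit roughly midway between reactant and product. The forecaster expected the electron-rich furan ring to lower the barrier.

B: Then to the calculation. On what terms do we read it?

A: The level is B3LYP-D3(BJ)/def2-SVP in the gas phase and the energies are given in electronic energy, unless something else is named; a barrier is counted from the minimum at the reactant end of the path. In addition, the bond orders are of Wiberg's kind, in the IAO basis.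

B: Where do C8-N9, N9-O5 and C1-O7 stand at the opening point of the stretch?

A: 3% into the stretch of the path in which the bonds change, the electronic energy at B3LYP-D3(BJ)/def2-SVP in the gas phase stands at 11.9 kcal/mol above the minimum at the reactant end of the path; C8-N9 is 2.34 Å long (bond order 0.02), C8-C3 is 1.48 Å long (1.01), N9-O5 is 1.50 Å long (0.92), C1-O7 is 1.51 Å long (0.83).

B: Where does the transition state lie?

A: The transition state lies at 31% of the stretch of the path in which the bonds change. The blind forecast that the transition state would be central holds: judged by how far the bond changes have come, the transition state is central.

B: How high is that saddle?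

A: The climb to it comes to a barrier of 39.0 kcal/mol in electronic energy above the minimum at the reactant end of the path at B3LYP-D3(BJ)/def2-SVP in the gas phase. The calculation adds a barrier of 42.6 kcal/mol in electronic energy above the minimum at the reactant end of the path at ωB97M-V/def2-TZVP//B3LYP-D3(BJ)/def2-SVP in the gas phase. As for the height, the blind forecast of 30.0 kcal/mol for the barrier in electronic energy above the minimum at the reactant end of the path at B3LYP-D3(BJ)/def2-SVP in the gas phase was 9.0 kcal/mol too low.

B: Do the bonds change together or one after the other?

A: Along the path C1-O7 and N9-O5 change together. Bond by bond, C1-O7 is half changed at 20% of the stretch of the path in which the bonds change, and N9-O5 is half changed at 25% of that stretch. For the two bonds at C8, C8-N9 is half changed at 52% of that stretch, and C8-C3 is half changed at 66% of that stretch. The blind forecast that C1-O7 would change before C8-C3 along the path holds: along the path C8-C3 lags behind C1-O7. The overall course: the forecast that the path would run in two stages does not hold: the path runs in one stage.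

B: What do C8-N9 and C8-C3 look like at the next point worth inspecting?

A: 76% into the stretch of the path in which the bonds change, the electronic energy at B3LYP-D3(BJ)/def2-SVP in the gas phase stands at 0.1 kcal/mol below the minimum at the reactant end of the path; C8-N9 is 1.47 Å long (bond order 0.87), C8-C3 is 1.72 Å long (0.36), N9-O5 is 2.59 Å long (0.00), C1-O7 is 2.44 Å long (0.02). The point at 76% of that stretch is not the path's end: its energy stands 46.1 kcal/mol above the minimum at the product end of the path. The step has a reaction energy in electronic energy between the minima at the two ends of the path at B3LYP-D3(BJ)/def2-SVP in the gas phase that comes to -46.2 kcal/mol.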